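A: Start from what the forecaster had: the structures, the bonds that change, the level and the medium. It had no number of the calculation. The step as drawn is `O=C[C:3](COC/[CH:7]=[CH:8]/[CH:4]=[CH2:1])=[CH2:6]>>O=C[C@:3]12COC[C@@H:7]1[CH:8]=[CH:4][CH2:1][CH2:6]2`.

B: What can one read off that drawing?

A: As drawn, from left to right, this step is an intramolecular Diels-Alder reaction.

B: Which atoms take part?

A: The diene runs from C1 through C4 and C8 to C7. The alkene is C6-C3, and C3 also bears the aldehyde group. A tether of three atoms, methylene, oxygen and methylene, joins C3 to C7. Two bonds form, C1-C6 and C7-C3. The product has a six-membered carbon ring fused to a five-membered ring that holds the oxygen.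

B: How did the forecaster reason from there?

A: The forecaster reasoned that the short tether would force C7-C3 to be short and tight. It expected C1-C6 to stay longer at the free end of the diene.

B: And the height of the barrier?

A: The forecaster thought the aldehyde should activate the alkene. It reasoned that the tether would reduce the entropic cost, but that closing the tether ring would give back part of that gain. It also expected the diene to have to turn into the geometry that the ring closure needs.

B: And the look of the transition state?

A: The forecaster pictured a central transition state.

B: Now the calculation. What shape does the saddle point take?

A: The ring fusion is trans, and the carbonyl group on C3 is s-cis, with its oxygen on the same side of its bond to C3 as the double bond C6-C3.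

B: Take C1-C6.

A: The optimised structure has a C1-C6 distance of 2.20 Å at the transition state. The forecast of 2.42 Å for C1-C6 is 0.22 Å longer than the calculated value.

B: And C7-C3?

A: Here the saddle point shows a C7-C3 distance of 2.35 Å. For this distance, the forecast of 2.22 Å for C7-C3 is 0.13 Å shorter than the calculated value and counts as a hit. But the guess that C1-C6 would stay longer than C7-C3 does not hold: C1-C6 is the shorter of the two at the saddle point.

B: And the two in the product?

A: The calculation then has a C1-C6 distance of 1.55 Å at the product end of the path and a C7-C3 distance of 1.55 Å. A word on terms for what comes next: by bond order is meant the Wiberg bond order in the IAO basis, by charge the IAO charge, at B3LYP-D3(BJ)/def2-SVP.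

B: Then the forming bonds at the saddle point?

A: In the calculation these are C1-C6 with a bond order of 0.40 at the transition state and C7-C3 with a bond order of 0.23.

B: And the bonds of the diene and the alkene?

A: Along the diene the saddle point has C1-C4 with a bond order of 1.51, C4-C8 with a bond order of 1.34 and C8-C7 with a bond order of 1.53. The alkene has C6-C3 with a bond order of 1.47.

B: What share of the change is done in the two forming bonds?

A: C1-C6 stands at 40% of its change in bond order, and C7-C3 stands at 24% of its change in bond order. On average the two forming bonds stand at 32% of their change in bond order.

B: And its place on the path?

A: On that question, the blind forecast that the transition state would be central does not hold: this is an early transition state. Along the path the bonds change in one stage.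

B: That leaves the energies.

A: Unless something else is named, an energy here is a free energy (low modes after Grimme, 1 M) at ωB97M-V/def2-TZVP on geometries from B3LYP-D3(BJ)/def2-SVP in the gas phase and a barrier is counted from the reactant at its lowest located minimum.

B: What about the step as a whole?

A: The step has a reaction energy of -25.1 kcal/mol at ωB97M-V/def2-TZVP//B3LYP-D3(BJ)/def2-SVP in the gas phase, in free energy (low modes after Grimme, 1 M), between the reactant and the product, each at its lowest located minimum.

B: And the barrier?

A: The calculation gives a 28.0 kcal/mol barrier at ωB97M-V/def2-TZVP//B3LYP-D3(BJ)/def2-SVP in the gas phase, in free energy (low modes after Grimme, 1 M), above the reactant at its lowest located minimum. The blind forecast of 25.0 kcal/mol for the barrier in free energy (low modes after Grimme, 1 M) above the reactant at its lowest located minimum at ωB97M-V/def2-TZVP//B3LYP-D3(BJ)/def2-SVP in the gas phase lies 3.0 kcal/mol under the calculated value.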